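`CC(C)O[CH2:9][C:2](=O)[N:7]=[N+:5]=[N-:1]>>CC(C)O[CH2:9][N:7]=[C:2]=O.[N:5]#[N:1]`

`CC(=O)OC[CH2:9][C:2](=O)[N:7]=[N+:5]=[N-:1]>>CC(=O)OC[CH2:9][N:7]=[C:2]=O.[N:5]#[N:1]`

Read from left to right, both reactions drawn here are of one class: each is a Curtius rearrangement.

The working end is the same in the isopropoxy member and the acetoxymethyl member. Each molecule is an acyl azide: the carbonyl carbon C2 is bound to the methylene carbon C9 on one side and to the azide chain N7, N5, N1 on the other. In both reactions C9-C2 breaks, C9-N7 forms and N7-N5 breaks. C2-N7, drawn as a single bond in the azide, rises to a double bond, and N5-N1 rises to a triple bond.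

The one group that is changed stands on C9, an atom that loses one bond and gains another. In the isopropoxy member C9 carries an oxygen, and that oxygen carries an isopropyl group. In the acetoxymethyl member C9 carries a second methylene carbon, and that carbon carries the oxygen of an acetate ester. Each reaction gives two products: an isocyanate, in which C9 stands on N7 and C2 keeps its oxygen, and a nitrogen molecule made of N5 and N1.

No lower barrier is named where the two lie within 1.0 kcal/mol; the numbers compared are electronic energies in the gas phase; each structure is the one optimised at B3LYP-D3(BJ)/def2-SVP, whatever the level of its energy; the zero of both barriers is the reactant at its lowest located minimum.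

At B3LYP-D3(BJ)/def2-SVP the calculation gives 35.6 kcal/mol for the isopropoxy member and 36.1 kcal/mol for the acetoxymethyl member: the two lie 0.5 kcal/mol apart, too close to call.

The isopropoxy member's barrier stands at 29.8 kcal/mol and the acetoxymethyl member's at 31.0 kcal/mol at B3LYP-D3(BJ)/def2-TZVP; the isopropoxy member's is the lower by 1.2 kcal/mol.

The change from B3LYP-D3(BJ)/def2-SVP to B3LYP-D3(BJ)/def2-TZVP moves the isopropoxy member's barrier by -5.8 kcal/mol and the acetoxymethyl member's by -5.1 kcal/mol; taken as the acetoxymethyl member's barrier less the isopropoxy member's, the gap is +0.5 kcal/mol at B3LYP-D3(BJ)/def2-SVP and +1.2 kcal/mol at B3LYP-D3(BJ)/def2-TZVP, a move of 0.7 kcal/mol.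

Over 297 counted pairs, made of 203 reactions of this class, by size, the median move is 5.7 kcal/mol for a barrier and 0.2 kcal/mol for a gap, and eight gaps of ten move by 0.6 kcal/mol or less; where the gap is called at B3LYP-D3(BJ)/def2-SVP, in 146 pairs, the order holds at B3LYP-D3(BJ)/def2-TZVP in 129, turns in none and is too close to call in 17; this pair is among those counted.

As for a further pair of this class, take the gap at B3LYP-D3(BJ)/def2-SVP as the estimate of the gap at B3LYP-D3(BJ)/def2-TZVP, usually to within 0.6 kcal/mol; against a gap's 0.2 kcal/mol, a barrier's own median move is 5.7 kcal/mol: twice as much or more; how true either level is lies outside these numbers.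

For this pair the gap's move is 0.7 kcal/mol: beyond the 0.6 kcal/mol that covers eight cases of ten; at B3LYP-D3(BJ)/def2-SVP the two are too close to call; at B3LYP-D3(BJ)/def2-TZVP the isopropoxy member has the lower barrier.

How often such an estimate holds was counted on some computed cases of the class; for further cases it may hold less often.

With the geometries unchanged, a better level, ωB97M-V/def2-TZVP, gives barriers of 29.1 kcal/mol for the isopropoxy member and 28.1 kcal/mol for the acetoxymethyl member. By those values the two barriers are too close to rank.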